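How does `C[C:7]#[N+:3][S-:8].CC(C)(C)[C:4]#[CH:5]>>CC(C)(C)[c:4]1[c:7](C)[n:3][s:8][cH:5]1` go, bond by bond, and where on the way does the top of the barrier lie?

Let us take it patiently, beginning with the bonds. Two bonds have to be made, C7-C4 and S8-C5, and no bond has to be broken outright. Two other bonds, C7-N3 and C4-C5, keep their atoms joined and change in another way. A word on terms helps here: by bond order is meant the Wiberg bond order in the IAO basis. By that measure C7-N3 and C4-C5 both come down in order. Each of them is drawn as a triple bond on the left of the arrow and as a ring bond on the right.

As drawn, from left to right, this step is a 1,3-dipolar cycloaddition of a nitrile sulfide to an alkyne.

Now read the two molecules atom by atom. In the one with sulfur, C7 carries the methyl group and is triple-bonded to N3. N3 carries the formal plus charge, and S8, attached to N3, carries the formal minus charge. So the chain of C7, N3 and S8 has one end at carbon and the other at sulfur. In the second molecule, C4 carries the tert-butyl group and C5 carries the hydrogen. The new bonds join the carbon end to C4 and the sulfur end to C5.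

The molecule on the right of the arrow holds a five-membered ring. Read around, its ring atoms are C4, C7, N3, S8 and C5. The methyl group stays on C7, the tert-butyl group stays on C4, and the hydrogen stays on C5.

Three questions are open now. How high is the barrier? Where, in the stretch of the path in which the bonds change, does the transition state lie? And do the two new bonds change together or one after the other?

Energies come next, under one convention: the level is B3LYP-D3(BJ)/def2-SVP in the gas phase and the energies are given in electronic energy, unless something else is named; a barrier is counted from the complex of the two partners. The climb comes out as a barrier in electronic energy above the complex of the two partners at B3LYP-D3(BJ)/def2-SVP in the gas phase that comes to 18.4 kcal/mol. Beside it stands a barrier in electronic energy above the complex of the two partners at ωB97M-V/def2-TZVP//B3LYP-D3(BJ)/def2-SVP in the gas phase that comes to 21.6 kcal/mol.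

Back on the path, the place of the top is the next thing to ask about. The transition state comes at 25% of the stretch of the path in which the bonds change. Judged by how far the bond changes have come, the transition state is early.

Now compare the two new bonds at that structure. S8-C5 and C7-C4 are about equally far along at the transition state. Along the path the bonds change in one stage. The calculation also marks one point for each new bond: C7-C4 reaches half of its change at 50% of the stretch of the path in which the bonds change, and S8-C5 reaches half of its change at 48% of that stretch.

Now walk along the path toward the product side, with the pair of new bonds in view. Look at their lengths and bond orders here: at 49% of the stretch of the path in which the bonds change the electronic energy at B3LYP-D3(BJ)/def2-SVP in the gas phase is 8.2 kcal/mol above the complex of the two partners, with C7-C4 at 2.10 Å (bond order 0.59), S8-C5 at 2.40 Å (0.61).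

The eye stays on the same two bonds as the walk goes on. Next comes the pair once more: at 99% of that stretch the energy is -56.8 kcal/mol, with C7-C4 at 1.51 Å (bond order 1.16), S8-C5 at 1.85 Å (1.13).

At 99% of that stretch the path is not yet at its end: the energy there lies 13.7 kcal/mol above the minimum at the product end of the path. The calculation gives a reaction energy in electronic energy between the minima at the two ends of the path at B3LYP-D3(BJ)/def2-SVP in the gas phase that comes to -70.5 kcal/mol.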